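At what point of its path does the saddle point of the step `O=c1o[cH:5][cH:1][c:9](-c2ccccc2)[cH:3]1.FC(F)(F)[C:6]#[CH:4]>>O=C1O[C@H:5]2[CH:1]=[C:9](c3ccccc3)[C@@H:3]1[CH:4]=[C:6]2C(F)(F)F` lie, and where does that stand among the steps of its class?

Read from the structures as drawn, the groups at the reacting atoms are these. The pyrone `O=c1[cH:3][c:9](-c2ccccc2)[cH:1][cH:5]o1` is a six-membered ring that holds one ring oxygen and a carbonyl group. C5 carries a hydrogen and is bonded to the ring oxygen. C3 also carries a hydrogen and is bonded to the carbonyl carbon. Between them runs the chain C5, C1, C9, C3: C1 carries a hydrogen, and C9, next to C3, carries the phenyl group. The alkyne `[CH:4]#[C:6]C(F)(F)F` brings two reacting atoms: C6 bears the trifluoromethyl group, and C4 is the terminal carbon with its hydrogen.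

The step drawn here, read from left to right, is a Diels-Alder reaction of a 2-pyrone with an alkyne.

Two bonds form, C3-C4 and C5-C6, and each joins one end of the alkyne to one end of the chain C5, C1, C9, C3. C3-C4 is a new bond between the hydrogen-bearing end of the alkyne and the ring carbon bonded to the carbonyl carbon. C5-C6 is a new bond between the end that bears the trifluoromethyl group and the ring carbon bonded to the ring oxygen. No bond breaks. In the pyrone ring, drawn with alternating single and double bonds, C1-C5 and C3-C9 are the double bonds, and C9-C1 is the single bond between them. In the same step C1-C5 drops to a single bond, C3-C9 drops to a single bond, and C9-C1 rises to a double bond. The triple bond C4-C6 drops to a double bond.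

In the product `O=C1O[C@H:5]2[CH:1]=[C:9](c3ccccc3)[C@@H:3]1[CH:4]=[C:6]2C(F)(F)F`, three bridges link C3 and C5: the carbonyl carbon with the ring oxygen, C1 with C9, and C4 with C6. C3 and C5 each keep their hydrogen and now have four single bonds. The carbonyl carbon stays bonded to C3 and to the ring oxygen, and the ring oxygen stays bonded to C5. The phenyl group stands on C9, at the double bond C9-C1, and the trifluoromethyl group stands on C6, at the double bond C4-C6.

At B3LYP-D3(BJ)/def2-SVP in the gas phase: electronic energies, counted from the complex of the two partners; a bond's progress is the share made of its change in Wiberg bond order between the path's two ends. This step's barrier is 22.4 kcal/mol and its reaction energy -36.9 kcal/mol. The saddle point in numbers: C3-C4 2.22 Å (bond order 0.33) and C5-C6 2.26 Å (bond order 0.29). At the saddle point the two forming bonds have come 32% of their way on the mean; its class, 157 steps computed alike, has a median of 33%, with eight of ten from 31% to 35%: this step lies at the lower edge of that span, within a point of its end. Up to a reaction energy of -31.9 kcal/mol, their median, these steps make up the more downhill half, with saddle points at a median of 32%; the other half at 34%: in this class the bonds have come less far at the saddle points of the more downhill steps; this step is of the more downhill half. Beside two other classes computed alike, from the most downhill on, each with its median reaction energy and the median of how far the bonds have come at its saddle points: 32 steps of the kind a 1,3-dipolar cycloaddition of a nitrile ylide to a nitrile: -57.0 kcal/mol, 23%; this step's own class, 157 steps: -31.9 kcal/mol, 33%; 624 steps of the kind a [1,5]-sigmatropic hydrogen shift: -1.7 kcal/mol, 49%. On a next step of this step's class allow for 2 points to either side of the class's median: eight of ten or more of its steps lie within that; less far the more downhill that next step is.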